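A: Start from the drawing, `[H]/[O+:9]=[C:3](N)/[C-:5]=[O+:6]\[CH-:1]C`. C1 is a carbon with a formal negative charge that bears a methyl group and a hydrogen, and it is bonded to the positively charged O6. O6 is bonded to C5, which also has a negative formal charge. C5 is bonded to C3, and C3 bears an amino group and the protonated O9.

B: And the product?

A: `C[CH:1]([O:6][C:5]#[C:3]N)[OH:9]`. O9 has left C3 and now sits on C1 as a hydroxyl group. C1-O9 forms and O9-C3 breaks. C5 and C3 are drawn with a triple bond between them, the amino group still on C3, and O6 links C1 to C5, with C5-O6 dropping from a double to a single bond.

B: Then the hydroxyl group travels from one end of the chain to the other. Which atoms are involved at the saddle point?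

A: C1, O6, C5, C3 and O9. At the saddle point the reacting atoms form a ring of five atoms.

B: Where do the geometries come from?

A: The saddle point and the minima on both sides were optimised at B3LYP-D3(BJ)/def2-SVP. The other levels are single points on those structures.

B: Then state the convention before any energy.

A: Here, barriers are counted from the minimum at the reactant end of the path; unless something else is named they are given in electronic energy, in the gas phase, at B3LYP-D3(BJ)/def2-SVP.

B: How high is the barrier, and how does it respond when the level changes? Take the dispersion term as the opening item.

A: In the comparison with and without it, at B3LYP-D3(BJ)/def2-SVP, in electronic energy, the D3(BJ) dispersion term moves the barrier, counted from the minimum at the reactant end of the path, by 0.8 kcal/mol, which counts as about the same.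

B: What happens with the next level?

A: In the calculation, going from B3LYP-D3(BJ)/def2-SVP to M06-2X/def2-TZVP//B3LYP-D3(BJ)/def2-SVP, in electronic energy in the gas phase, lowers the barrier, counted from the minimum at the reactant end of the path, by 3.9 kcal/mol.

B: And the remaining one?

A: For that one, going from B3LYP-D3(BJ)/def2-SVP to ωB97M-V/def2-TZVP//B3LYP-D3(BJ)/def2-SVP, in electronic energy in the gas phase, lowers the barrier, counted from the minimum at the reactant end of the path, by 7.4 kcal/mol.

B: Now the barriers themselves, in that order of levels.

A: Computed side by side, keeping the structures of the saddle point and of the minima on both sides as B3LYP-D3(BJ)/def2-SVP gave them, the barrier in electronic energy above the minimum at the reactant end of the path in the gas phase is 14.4 kcal/mol at B3LYP-D3(BJ)/def2-SVP, 15.2 kcal/mol at B3LYP/def2-SVP, 10.5 kcal/mol at M06-2X/def2-TZVP and 7.0 kcal/mol at ωB97M-V/def2-TZVP.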